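In `[F:3][C:5][F:7].FC(F)(F)[C:1]#[C:2]Oc1ccccc1>>FC(F)(F)[C:1]1=[C:2](Oc2ccccc2)[C@@:5]1([F:3])[F:7]`, the bonds to be made are C5-C1 and C5-C2, and the drawing shows none broken. As drawn, from left to right, this step is an addition of a singlet carbene to an alkyne (a cyclopropene forms).

What is the one-carbon partner? It is difluorocarbene, `[F:3][C:5][F:7]`: the single carbon C5 carries the two fluorines F3 and F7 and nothing else, and it is neutral as drawn.

What does it meet? The other molecule, `FC(F)(F)[C:1]#[C:2]Oc1ccccc1`, is an alkyne whose two ends differ, with a triple bond between C1 and C2 and no hydrogen on either carbon. C1 carries a trifluoromethyl group. C2 carries a phenoxy group: an oxygen joins C2 to a phenyl ring.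

Does anything leave? Nothing does: every atom of both molecules stands in the product.

What is new in the product? The product, `FC(F)(F)[C:1]1=[C:2](Oc2ccccc2)[C:5]1([F:3])[F:7]`, holds a three-membered ring of C1, C2 and C5, and the triple bond between C1 and C2 is now the ring's double bond. C5-C1 ties the carbon with the two fluorines to the carbon with the trifluoromethyl group, and C5-C2 ties it to the carbon with the phenoxy oxygen. C5 now bears two ring bonds beside its fluorines.

Both barriers are electronic energies in the gas phase, counted from the separated molecules, on geometries from B3LYP-D3(BJ)/def2-SVP. At B3LYP-D3(BJ)/def2-SVP this step's barrier is 2.4 kcal/mol, at ωB97M-V/def2-TZVP 9.2 kcal/mol: a move by +6.8 kcal/mol. Its class, 82 steps computed alike, has a median of +6.8 kcal/mol for that change, with eight of ten from +5.7 kcal/mol to +7.5 kcal/mol: this step lies inside that span. Add the class's median to a barrier at B3LYP-D3(BJ)/def2-SVP: in eight of ten or more of these steps the sum lay within 1.1 kcal/mol of the barrier at ωB97M-V/def2-TZVP; on a next step of the class allow for as much. Left as it stands, this step's 2.4 kcal/mol at B3LYP-D3(BJ)/def2-SVP lies 6.8 kcal/mol from its barrier at ωB97M-V/def2-TZVP; the class's median added gives a sum of 9.2 kcal/mol, 0.0 kcal/mol away: within the allowance. This step is one of the 82 steps counted.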